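`c1cc([C@H:7]2[CH:1]=[CH:9][CH2:4]2)co1>>c1cc(/[CH:7]=[CH:1]/[CH:9]=[CH2:4])co1`

`c1ccc(C[C@H:7]2[CH:1]=[CH:9][CH2:4]2)cc1>>c1ccc(C/[CH:7]=[CH:1]/[CH:9]=[CH2:4])cc1`

Read from left to right, both reactions drawn here are of one class: each is an electrocyclic ring opening of a cyclobutene.

The four-membered ring is the same in the 3-furyl member and the benzyl member: C7, C1, C9 and C4 run round it in that order, with a double bond between C1 and C9, a methylene at C4, and one hydrogen and one substituent on C7. Each molecule is a cyclobutene with its substituent on a ring carbon next to the alkene. The reacting atoms carry the same labels in both drawings. One bond breaks, C7-C4, the ring single bond between the substituted carbon and the methylene, and no new sigma bond forms. C7-C1 rises to a double bond, C9-C4 rises to a double bond, and C1-C9 drops to a single bond. The one change is the group on C7, an atom that loses a bond. In the 3-furyl member that group is a five-membered ring containing oxygen, joined to C7 directly through a ring carbon. In the benzyl member it is a phenyl ring with a methylene link between it and C7. Each product is an open-chain diene with a terminal methylene at C4 and the group still on C7.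

The geometries come from the gas phase for both media; the zero of both barriers is the reactant at its lowest located minimum; no lower barrier is named where the two lie within 1.0 kcal/mol; all barriers here are electronic energies from one level, B3LYP-D3(BJ)/def2-SVP.

In the gas phase one finds a barrier of 27.8 kcal/mol for the 3-furyl member and of 33.4 kcal/mol for the benzyl member; the gap is 5.6 kcal/mol, and the lower barrier is the 3-furyl member's.

For the 3-furyl member the barrier in a conductor-like polarizable continuum model of toluene is 27.7 kcal/mol, for the benzyl member it is 33.2 kcal/mol; the 3-furyl member's is the lower by 5.5 kcal/mol.

The 3-furyl member's barrier moves by -0.1 kcal/mol from the gas phase to the conductor-like model of toluene, the benzyl member's by -0.2 kcal/mol; the gap, the benzyl member's barrier less the 3-furyl member's, goes from +5.6 kcal/mol to +5.5 kcal/mol: a move of 0.1 kcal/mol.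

For the 177 pairs counted in this class, which 120 reactions make up, the same change of medium moves a barrier by 0.1 kcal/mol in the median and a pair's gap by 0.1 kcal/mol, sizes without sign; eight of ten gaps move by 0.2 kcal/mol or less; where the gap is called in the gas phase, in 110 pairs, the order holds in the conductor-like model of toluene in 108, turns in none and is too close to call in 2; this pair is one of those counted.

With a further pair of the class in view, the gap in the gas phase carries over to the conductor-like model of toluene as it is, within 0.2 kcal/mol in eight cases of ten; a barrier by itself moves by 0.1 kcal/mol in the median, no further than a gap (0.1 kcal/mol); how true the continuum model is lies outside these numbers.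

The gap of this pair moves by 0.1 kcal/mol, which lies within the 0.2 kcal/mol that covers eight cases of ten; and the order stands: the lower barrier is the 3-furyl member's in the gas phase and in the conductor-like model of toluene.

How often such an estimate holds was counted on some computed cases of the class; for further cases it may hold less often.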